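The forecaster thought first of a four-centre exchange. I write down what I can read myself. The reactants are `C/C=C\N` and `[H]/N=C(/C)N`. The product is one molecule, `[H]/N=C(\C)C(N)C(C)N`. With labels the step is `C/[CH:5]=[CH:7]\N.[H]/N=[C:4](/C)[NH2:2]>>[H]/N=[C:4](\C)[CH:7](N)[CH:5](C)[NH2:2]`.

I list the bonds. C4-C7 forms. N2-C5 forms. C4-N2 breaks. C7-C5 is drawn double in the reactant and drops to a single bond in the product. The four reacting atoms are C4, N2, C5 and C7, so the transition state holds a ring of four atoms.

Now the forecaster's reasoning. The forecaster reasoned that swapping a single bond against a double bond in such a small ring would get no help from the orbitals. It reasoned that the polar alignment of the two reactants would be mismatched. To the forecaster, the amino group on C7 should push electron density onto C5. It thought that C5 would be the carbon suited to attack C4, whereas the step asks C5 to take up N2. The forecaster concluded that the transition state would gain little stabilising charge separation, so it expected a very high barrier. The forecaster pictured the breaking bond as clearly stretched, and it expected the forming bond to nitrogen to be slightly longer than that. The forecaster argued that bond making and bond breaking in one ring should keep the transition state central.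

I turn to the geometry. At the saddle point the calculation gives lengths of 1.88 Å for C4-C7 and 1.95 Å for N2-C5 and 1.52 Å for C4-N2 at the transition state. On the two bonds to N2: C4-N2 at the transition state, 1.52 Å, is shorter than N2-C5, 1.95 Å.

How far has each bond changed? A convention is needed: by bond order is meant the Wiberg bond order in the IAO basis, by charge the IAO charge, at B3LYP-D3(BJ)/def2-SVP on the data set's geometries. The calculation gives a C4-C7 bond order of 0.54 at the transition state, and an N2-C5 bond order of 0.46. For the breaking bond it gives a C4-N2 bond order of 0.87. The former double bond shows a C7-C5 bond order of 1.18. As shares of the change: C4-C7 has made 56% of its change in bond order, and N2-C5 has made 46% of its change in bond order. For the third bond, C4-N2 has made 25% of its change in bond order. I compare the breaking bond with each forming bond. At the transition state, C4-N2 is less advanced than C4-C7. N2-C5 is further along than C4-N2 at the transition state. Over the set, on average the three forming and breaking bonds stand at 42% of their change in bond order at the transition state.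

What do the charges look like in the ring? The calculation gives C4 with a charge of 0.25 e and N2 with a charge of -0.41 e. On the two alkene carbons it gives C5 with a charge of 0.01 e and C7 with a charge of -0.13 e.

Now the energies. I fix the convention: unless something else is named, an energy here is an electronic energy at B3LYP-D3/TZVP in the gas phase, and a barrier is counted from the separate reactants, each as the data set optimised it on its own. The energies are the RGD1 data set's own, at B3LYP-D3/TZVP; the set assigned the saddle point to this reaction with a trained classifier and reports no path followed from it at a DFT level; bond orders and charges are ours, at B3LYP-D3(BJ)/def2-SVP on the data set's geometries. For the forward step the calculation gives a barrier of 69.3 kcal/mol in electronic energy at B3LYP-D3/TZVP in the gas phase (above the separate reactants, each as the data set optimised it on its own). For the balance of the two sides it gives a reaction energy of -5.4 kcal/mol in electronic energy at B3LYP-D3/TZVP in the gas phase (between the molecules of the two sides, each as the data set optimised it on its own). For the way back it gives a 74.7 kcal/mol reverse barrier in electronic energy at B3LYP-D3/TZVP in the gas phase (above the product as the data set optimised it on its own).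

I go through the verdicts one by one. On the barrier: the blind forecast of 60.0 kcal/mol for the barrier in electronic energy at B3LYP-D3/TZVP in the gas phase (above the separate reactants, each as the data set optimised it on its own) came out 9.3 kcal/mol too low. On the forming bond to nitrogen: the blind forecast of 2.10 Å for N2-C5 at the transition state came out 0.15 Å too long, which counts as a hit. On the breaking bond: the forecast of 2.00 Å for C4-N2 came out 0.48 Å too long. On the position of the transition state: the blind forecast that the transition state would be central holds: the transition state is central.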